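Read the groups off the drawing: `CCC(=O)Cc1c(OC)cc(=O)oc1C[OH:7].CC(C)[C:5](=O)[n+:8]1ccc(N2CCCC2)cc1.CC(C)C(=O)[O-:4]>>CCC(=O)Cc1c(OC)cc(=O)oc1C[O:7][C:5](=O)C(C)C.CC(C)C(=O)[OH:4].c1c[n:8]ccc1N1CCCC1`. O7 is the oxygen of a hydroxyl group and carries H7. Its carbon is a methylene group on the substrate's ring, bonded to a ring carbon next to the ring oxygen. That ring has six atoms, one of them oxygen, and it carries a methoxy group, a ring carbonyl group and a side chain with a ketone. C5 is a carbonyl carbon with an isopropyl group on it, and it is bonded to N8. N8 is the ring nitrogen of the isobutyryl pyrrolidinopyridinium and bears the formal positive charge, with the pyrrolidine ring on the ring carbon opposite N8. O4 belongs to the isobutyrate, which bears the formal negative charge.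

The drawing shows an acyl transfer from an acyl pyridinium ion to an alcohol, with a carboxylate taking the proton. Between the two sides of the drawing, O7-C5 forms, H7-O4 forms, C5-N8 breaks and O7-H7 breaks. In the products, N8 is a neutral ring nitrogen and C5 is the carbonyl carbon of an ester.

That leaves plain questions. How long is each of these bonds at the transition state? Is H7 nearer O7 or O4 there? The computed structure has O7-C5 at 1.97 Å and H7-O4 at 1.20 Å and C5-N8 at 1.51 Å and O7-H7 at 1.21 Å in the transition structure. Against these stand C5-N8 measuring 1.46 Å at the reactant end of the path and O7-H7 measuring 1.01 Å in the path's first minimum. On the other side of the drawing stand O7-C5 measuring 1.36 Å at the path's product end and H7-O4 measuring 0.98 Å at the path's product end.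

Lengths are one measure, and bonding is another. One note on the next figures: GFN2-xTB gave the Wiberg bond orders. What about H7, the atom that changes hands between the two oxygens? The computation returns an O7-H7 bond order of 0.40 at the transition state and an H7-O4 bond order of 0.44. And what about C5, which has O7 as its partner on one side of the drawing and N8 on the other? The computed structure carries an O7-C5 bond order of 0.31 and a C5-N8 bond order of 0.85.

Now the energy questions: how high is the barrier to this structure, and where does the step finish? OrbMol v2 (a neural network potential) provided both geometries and energies. The potential stands in for ωB97M-V with def2-TZVPD. Electronic energies were corrected by a small network trained on similar steps at the potential's target DFT level. For the energies, the zero is the minimum at the start of the path, with gas-phase electronic energy; at the reactant end the molecules form one complex. For this acyl carbon and its alcohol, the calculation arrives at a barrier that comes to 4.3 kcal/mol. For the whole step, the computed figure is a reaction energy that comes to -22.0 kcal/mol between the path's two minima, where the products remain together as one complex. The barrier counts from one conformer and arrangement of the partners, and a lower one may exist. Zero-point energy is left out of the electronic energies, and a hydrogen moves in this step. The path ends with the pyridine off the carbon, and a shallow adduct in between cannot be ruled out at the reference level.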